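Start with what the drawing puts on the reacting atoms: `C[CH:5]=[O:6].[H]/N=[C:4](/C)[CH:8]=C>>[H]/N=[C:4](/C)[O:6][C@@H:5](C)[CH:8]=C`. In this step, as in every member of its class, a carbon-carbon bond forms, a carbon-oxygen bond forms, a carbon-carbon bond breaks and a carbon-oxygen double bond becomes a single bond; the members are steps that start from two molecules, all from a public data set and recomputed here. In the steps of one class the same bonds change and the same ones share an atom; the members have at most 10 non-hydrogen atoms. One partner is acetaldehyde. Its carbonyl carbon C5 carries a methyl group and one hydrogen, and O6 is the carbonyl oxygen. The other partner is an imine with a hydrogen on its nitrogen. Its imine carbon C4 carries a methyl group and a vinyl group. C8 is the inner carbon of that vinyl group, with one hydrogen and a methylene end, and the single bond C4-C8 ties the vinyl group to the imine carbon. Two bonds form, C8-C5 and C4-O6. C4-C8 breaks, and C5-O6 drops to a single bond. At the saddle point, C4, C8, C5 and O6 make up a ring of four atoms. In the product, O6 is a single-bonded oxygen bridging C4 and C5. C4 now bears O6 in place of the vinyl group, still double-bonded to its nitrogen. C5 now bears the vinyl group through C8, next to O6, its methyl group and its hydrogen, and it is a stereocentre as drawn. Geometries from B3LYP-D3(BJ)/def2-SVP; on them electronic energies in the gas phase, barriers from the separated molecules. +5.5 kcal/mol: by so much this step's barrier moves from B3LYP-D3(BJ)/def2-SVP, 74.2 kcal/mol, to ωB97M-V/def2-TZVP, 79.7 kcal/mol. That move has a median of +3.8 kcal/mol in its class (73 steps computed alike) and runs from +2.1 kcal/mol to +5.8 kcal/mol in eight of ten: this step lies inside that span. Take the barrier at B3LYP-D3(BJ)/def2-SVP of a next step computed alike and add the median of its class; the barrier at ωB97M-V/def2-TZVP should lie within 2.0 kcal/mol of that: eight of ten or more of the counted steps lay inside. Taken as it is, this step's barrier at B3LYP-D3(BJ)/def2-SVP misses the one at ωB97M-V/def2-TZVP by 5.5 kcal/mol; once the median is added the distance is 1.7 kcal/mol (the sum: 78.0 kcal/mol): within the allowance. The 73 steps counted include this step.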